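`F[C:6]1=[CH:8][C@@H:10]2[CH:11]=[CH:5][C@H:4]1[CH2:3][CH2:7]2`

Start with what the reactant carries. It has one substituent, a fluorine, and that stands on C6, one end of the double bond between C6 and C8. C6 is bonded directly to C4, the carbon that also holds C3, so the fluorine sits one atom away from one of the bonds that must break. C8 bears a hydrogen and is bonded to C10, the carbon that holds C7. The second double bond, between C5 and C11, bears hydrogens alone, with C5 on C4 and C11 on C10. C4 and C10 each carry one hydrogen, and C3 and C7 are plain methylene carbons with no group on them. The reaction as drawn is `F[C:6]1=[CH:8][C@@H:10]2[CH:11]=[CH:5][C@H:4]1[CH2:3][CH2:7]2>>F[c:6]1[cH:8][cH:10][cH:11][cH:5][cH:4]1.[CH2:3]=[CH2:7]`.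

As drawn, from left to right, this step is a retro-Diels-Alder loss of an alkene from a bicyclooctadiene to an arene.

The reactant, `F[C:6]1=[CH:8][C@@H:10]2[CH:11]=[CH:5][C@H:4]1[CH2:3][CH2:7]2`, is a cage with two bridgehead carbons, C4 and C10, joined by three bridges of two carbons each: C6 and C8, C5 and C11, C3 and C7. The products are fluorobenzene, `F[c:6]1[cH:8][cH:10][cH:11][cH:5][cH:4]1`, and ethene, `[CH2:3]=[CH2:7]`. Two bonds break, C10-C7 and C4-C3, and these are the two single bonds that tie the saturated bridge to the bridgeheads. No bond forms between atoms that were apart in the reactant: every connection in the products is already drawn in the cage. The freed bridge keeps its own link, and C3-C7 rises to a double bond. The other two bridges and the bridgeheads make up a ring of six carbons, which stays whole and becomes the arene. In that ring C10-C8, C10-C11, C6-C4 and C4-C5 gain double-bond character, while C8-C6 and C5-C11, drawn as double bonds in the reactant, end as ring bonds of the arene. The fluorine stays on C6 throughout. As drawn, the two breaking bonds are therefore different in their surroundings: C4-C3 starts from the bridgehead next to the fluorinated carbon, and C10-C7 starts from the bridgehead two atoms away from it.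

Counted from the minimum at the reactant end of the path, the energies are electronic, at B3LYP-D3(BJ)/def2-SVP in the gas phase; how far a bond has come is measured by the share made of its change in Wiberg bond order from end to end of the path. 29.0 kcal/mol up to the saddle point, -8.4 kcal/mol from end to end of the path. The saddle point has C10-C7 at 2.10 Å (bond order 0.48) and C4-C3 at 2.10 Å (bond order 0.48). On the mean the two breaking bonds have come 50% of their way at the saddle point; the 43 steps of its class computed alike show a median of 50%, eight of ten between 49% and 50%: this step lies at the upper edge of that span. Cut in two at their median reaction energy, -10.3 kcal/mol, these steps part so: the more downhill half has its saddle points at a median of 49%, the other half at 50%: in this class the two halves do not part clearly; this step is of the less downhill half. Its class beside two others computed alike, in the order of their median reaction energies; each gives that median and the median of how far the bonds have come at the saddle points: an allylboration of an aldehyde, 67 steps: -36.4 kcal/mol, 38%; this step's class, 43 steps: -10.3 kcal/mol, 50%; a loss of dihydrogen from a cyclohexa-1,4-diene to an arene, 45 steps: -3.4 kcal/mol, 47%.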